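`c1ccc([C:1]#[N+:2][S-:8])cc1.C[C:5]#[C:6]C(F)F`

Look first at what sits on the reacting atoms, before any energy. In the first partner, C1 carries a phenyl group and is triple-bonded to N2. N2 bears a formal plus charge and is joined to S8, which bears a formal minus charge. In the second partner, C5 and C6 share a triple bond, with a methyl group on C5 and a difluoromethyl group on C6. Written out, the step is `c1ccc([C:1]#[N+:2][S-:8])cc1.C[C:5]#[C:6]C(F)F>>C[c:5]1[s:8][n:2][c:1](-c2ccccc2)[c:6]1C(F)F`.

The step drawn here, read from left to right, is a 1,3-dipolar cycloaddition of a nitrile sulfide to an alkyne.

Which new bonds do you need? Compare the two sides: C1-C6 forms and S8-C5 forms. The product holds a five-membered ring.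

What would you anticipate from the structures alone? The forecaster reasoned that nitrile sulfides were reactive, weakly bound dipoles. It expected the electron-poor alkyne to offset the stabilising effect of the phenyl group on the dipole. The forecaster argued that the reaction would be strongly exothermic. It reasoned that two weak pi bonds and a weakly held sulfur would give way to two new sigma bonds and a heterocycle. It thought that the nitrile sulfide was a high-energy species.

So how high is the climb? Unless the sentence names something else, read every energy as electronic energy at ωB97M-V/def2-TZVP on geometries from B3LYP-D3(BJ)/def2-SVP in the gas phase and every barrier as measured from the complex of the two partners. From the complex, the calculation arrives at a barrier that comes to 17.6 kcal/mol in electronic energy above the complex of the two partners at ωB97M-V/def2-TZVP//B3LYP-D3(BJ)/def2-SVP in the gas phase. For this climb, the blind forecast of 15.0 kcal/mol for the barrier in electronic energy above the complex of the two partners at ωB97M-V/def2-TZVP//B3LYP-D3(BJ)/def2-SVP in the gas phase proved 2.6 kcal/mol too low.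

Now go through the kinds of energy, one at a time. Zero-point energy is the vibrational energy that a molecule keeps even in its lowest vibrational state. Include it and you have a barrier that comes to 17.6 kcal/mol in electronic energy with zero-point energy above the complex of the two partners at ωB97M-V/def2-TZVP//B3LYP-D3(BJ)/def2-SVP in the gas phase. Enthalpy comes next, with a barrier that comes to 16.7 kcal/mol in enthalpy above the complex of the two partners at ωB97M-V/def2-TZVP//B3LYP-D3(BJ)/def2-SVP in the gas phase. Free energy gives you a barrier that comes to 19.9 kcal/mol in free energy (harmonic, 1 atm) above the complex of the two partners at ωB97M-V/def2-TZVP//B3LYP-D3(BJ)/def2-SVP in the gas phase. Treat the low modes differently and you meet a barrier that comes to 18.9 kcal/mol in free energy (low modes after Grimme, 1 atm) above the complex of the two partners at ωB97M-V/def2-TZVP//B3LYP-D3(BJ)/def2-SVP in the gas phase. What about the standard state? Changing it gives a barrier that comes to 19.9 kcal/mol in free energy (harmonic, 1 M) above the complex of the two partners at ωB97M-V/def2-TZVP//B3LYP-D3(BJ)/def2-SVP in the gas phase. Its counterpart with the treated low modes is a barrier that comes to 18.9 kcal/mol in free energy (low modes after Grimme, 1 M) above the complex of the two partners at ωB97M-V/def2-TZVP//B3LYP-D3(BJ)/def2-SVP in the gas phase.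

What do other levels of theory make of the same saddle point? One set of structures, the saddle point and the minima on both sides as optimised at B3LYP-D3(BJ)/def2-SVP, gives a barrier in electronic energy above the complex of the two partners in the gas phase of 15.7 kcal/mol at B3LYP-D3(BJ)/def2-SVP, 17.4 kcal/mol at B3LYP/6-31G(d), 18.1 kcal/mol at M06-2X/6-31G(d), 14.9 kcal/mol at PBE0-D3(BJ)/def2-SVP and 17.6 kcal/mol at ωB97M-V/def2-TZVP.

Now compare them one by one. In electronic energy in the gas phase, the change from B3LYP-D3(BJ)/def2-SVP to B3LYP/6-31G(d)//B3LYP-D3(BJ)/def2-SVP raises the barrier, counted from the complex of the two partners, by 1.7 kcal/mol. In electronic energy in the gas phase, the change from B3LYP-D3(BJ)/def2-SVP to M06-2X/6-31G(d)//B3LYP-D3(BJ)/def2-SVP raises the barrier, counted from the complex of the two partners, by 2.4 kcal/mol. In electronic energy in the gas phase, the change from B3LYP-D3(BJ)/def2-SVP to PBE0-D3(BJ)/def2-SVP//B3LYP-D3(BJ)/def2-SVP moves the barrier, counted from the complex of the two partners, by 0.8 kcal/mol: the two values count as about the same.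

Where does the step lead? The path ends with a -79.9 kcal/mol reaction energy in electronic energy between the minima at the two ends of the path at ωB97M-V/def2-TZVP//B3LYP-D3(BJ)/def2-SVP in the gas phase. You also get a -71.2 kcal/mol reaction energy in electronic energy between the minima at the two ends of the path at B3LYP-D3(BJ)/def2-SVP in the gas phase. The blind forecast of -60.0 kcal/mol for the reaction energy in electronic energy between the minima at the two ends of the path at ωB97M-V/def2-TZVP//B3LYP-D3(BJ)/def2-SVP in the gas phase proved 19.9 kcal/mol too high.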